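`C[Si](C)(C)[C:3](=[CH:1]/[CH:7]=[CH2:8])/[CH:6]=[CH:2]\[CH3:9]`

In the triene `C=C/C=C(\C=C/C)[Si](C)(C)C`, C3 carries a trimethylsilyl group and is one of the two carbons of the inner double bond, C3-C1. Next to C3 stands C6, which is double-bonded to C2. C2 carries the methyl carbon C9, and this methyl group supplies the migrating hydrogen H9. On the other side, C1 bears a vinyl group made up of C7 and the terminal methylene carbon C8. Two paths start from this one structure, and in both the H9-C9 bond breaks. They part at the carbon that receives the hydrogen.

In the one-five hydrogen shift, `C=C/[CH:1]=[C:3]([Si](C)(C)C)\[CH:6]=[CH:2]/[CH3:9]>>C=C[CH2:1]/[C:3]([Si](C)(C)C)=[CH:6]\[CH:2]=[CH2:9]`, the H9-C1 bond forms. C9-C2 and C6-C3 rise to double bonds, while C2-C6 and C3-C1 drop to single bonds. The product `[CH2:9]=[CH:2]/[CH:6]=[C:3](\[CH2:1]C=C)[Si](C)(C)C` has a saturated C1 standing between the vinyl group and the diene that carries silicon. In the one-seven hydrogen shift, `C[Si](C)(C)[C:3](=[CH:1]/[CH:7]=[CH2:8])/[CH:6]=[CH:2]\[CH3:9]>>C[Si](C)(C)[C:3](/[CH:1]=[CH:7]\[CH3:8])=[CH:6]/[CH:2]=[CH2:9]`, the H9-C8 bond forms. C9-C2, C6-C3 and C1-C7 rise to double bonds, while C2-C6, C3-C1 and C7-C8 drop to single bonds. The product `C=C/C=C(\C=C/C)[Si](C)(C)C` is again a triene with silicon on C3, and its methyl end is now C8.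

From these structures the forecaster reasoned that saturating C1 would cut the vinyl group off from the silyl-bearing diene. It expected the transition state of the one-five shift to carry part of this loss already. The forecaster thought that the one-seven shift would simply regenerate a conjugated triene at small electronic cost. It pictured a coiled chain for this long shift, with H9 passing from one face to the other. It expected that a triene of this kind would reach such a coil easily. The forecaster reasoned that the trimethylsilyl group would sit at the apex of that coil. It argued, mistakenly, that the same group would be wedged between the reacting termini and the vinyl group on the one-five path, though the silyl group in fact points outward, trans to the vinyl group across the C3-C1 double bond. It judged that C9 would serve as the same ordinary allylic donor in both paths. The forecaster expected that the one-seven hydrogen shift would have the clearly lower barrier, and it guessed how wide the gap would be.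

The level is ωB97M-V/def2-TZVP//B3LYP-D3(BJ)/def2-SVP in the gas phase and the energies are given in electronic energy, unless something else is named; a barrier is counted from the reactant at its lowest located minimum. On the ordering of the two barriers, the blind forecast that the one-seven hydrogen shift to EZ-alkenes path would have the lower barrier holds: the barrier in electronic energy above the reactant at its lowest located minimum at ωB97M-V/def2-TZVP//B3LYP-D3(BJ)/def2-SVP in the gas phase on the one-seven hydrogen shift to EZ-alkenes path, 29.7 kcal/mol, is lower than that on the one-five hydrogen shift to E-alkene path, 42.0 kcal/mol. The blind forecast of 8.0 kcal/mol for the gap by which the one-seven hydrogen shift to EZ-alkenes path would lie below the other, both barriers taken in electronic energy above the reactant at its lowest located minimum at ωB97M-V/def2-TZVP//B3LYP-D3(BJ)/def2-SVP in the gas phase, came out 4.3 kcal/mol too small.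

The two saddle points show where the hydrogen stands on its way across the chain. Charges are IAO charges and bond orders are Wiberg bond orders in the IAO basis, at B3LYP-D3(BJ)/def2-SVP. H9 lies between C9 and C1 in one of them: H9-C1 at the transition state of the one-five hydrogen shift to E-alkene path, 1.46 Å, is longer than H9-C9, 1.41 Å. In terms of progress, at the transition state of the one-five hydrogen shift to E-alkene path, H9-C9 and H9-C1 are about equally far along. The other saddle point places H9 between C9 and C8: H9-C8 at the transition state of the one-seven hydrogen shift to EZ-alkenes path, 1.37 Å, and H9-C9, 1.38 Å, are about the same. Its progress reads alike: H9-C9 and H9-C8 are about equally far along at the transition state of the one-seven hydrogen shift to EZ-alkenes path. Along each reaction coordinate, the transition state is central in both paths. For the migrating hydrogen and the carbon it leaves, the two paths are about the same in the charge on H9 and the charge on C9, all at the transition state.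

Turning from geometry to energy, the barrier in electronic energy above the reactant at its lowest located minimum at ωB97M-V/def2-TZVP//B3LYP-D3(BJ)/def2-SVP in the gas phase of the one-seven hydrogen shift to EZ-alkenes path lies 12.3 kcal/mol below that of the one-five hydrogen shift to E-alkene path. The one-seven hydrogen shift to EZ-alkenes path is favoured over the one-five hydrogen shift to E-alkene path, of the paths computed. The products bring a further comparison: the reaction energy in electronic energy between the separate, relaxed molecules of the two sides at ωB97M-V/def2-TZVP//B3LYP-D3(BJ)/def2-SVP in the gas phase on the one-seven hydrogen shift to EZ-alkenes path, 0.0 kcal/mol, is lower than that on the one-five hydrogen shift to E-alkene path, 4.9 kcal/mol. The method used for the geometries gives its own pair of barriers: the barrier in electronic energy above the reactant at its lowest located minimum at B3LYP-D3(BJ)/def2-SVP in the gas phase on the one-seven hydrogen shift to EZ-alkenes path, 22.0 kcal/mol, is lower than that on the one-five hydrogen shift to E-alkene path, 38.2 kcal/mol.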